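Given `O=c1o[cH:2][cH:4][c:6](-c2ccccc2)[cH:8]1.CS[C:3]#[CH:1]>>CS[C:3]1=[CH:1][C@@H:8]2C(=O)O[C@H:2]1[CH:4]=[C:6]2c1ccccc1`, which bonds have to be made, and which have to be broken?

Two bonds have to be made, C8-C1 and C2-C3, and the list of bonds to break is empty. As drawn, from left to right, this step is a Diels-Alder reaction of a 2-pyrone with an alkyne. On the left stands the pyrone `O=c1[cH:8][c:6](-c2ccccc2)[cH:4][cH:2]o1`, a six-membered ring of five carbons and one oxygen, with a carbonyl carbon bonded to that ring oxygen. C2 is the ring carbon on the other side of the ring oxygen, and it carries a hydrogen. C8 is the ring carbon bonded to the carbonyl carbon, and it also carries a hydrogen. The ring path from C2 to C8 runs through C4, which carries a hydrogen, and C6, which carries the phenyl group. Beside the pyrone stands the alkyne `[CH:1]#[C:3]SC`, whose triple-bonded carbons are C3, which carries the methylthio group, and C1, which carries a hydrogen. C8 bonds to C1, the alkyne end with the hydrogen, and C2 bonds to C3, the end with the methylthio group. On the right stands `CS[C:3]1=[CH:1][C@@H:8]2C(=O)O[C@H:2]1[CH:4]=[C:6]2c1ccccc1`, a bicyclic molecule with C2 and C8 as its bridgeheads, each bonded to four atoms and each drawn as a stereocentre. Three bridges join them: the ester group, the pair C4 and C6, and the pair C3 and C1. C4-C2 drops to a single bond, and C8-C6 drops to a single bond. C6-C4 rises to a double bond. C1-C3, a triple bond in the alkyne, is a double bond in the product.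

One set of geometries, optimised at B3LYP-D3(BJ)/def2-SVP, serves both levels; all energies are electronic energies in the gas phase; a reaction energy is the difference between the separate, relaxed molecules of the two sides. For this step the calculation gives a reaction energy of -37.1 kcal/mol at M06-2X/def2-TZVP and of -41.7 kcal/mol at ωB97M-V/def2-TZVP, a shift of -4.6 kcal/mol. Among the 389 steps counted for this class, the shift has a median of -4.9 kcal/mol, eight of ten from -5.9 kcal/mol to -4.3 kcal/mol; this step is among those counted and lies inside that span. Given a further step of the class, take 4.9 kcal/mol off the value at M06-2X/def2-TZVP, and the result estimates its reaction energy at ωB97M-V/def2-TZVP, with a margin of 1.0 kcal/mol, that span's farthest reach from its median; what the margin covers is the shift's spread among the counted steps, not the error of either level. For this step the rule yields -37.1 kcal/mol less 4.9 kcal/mol, that is -42.0 kcal/mol; the value computed at ωB97M-V/def2-TZVP is -41.7 kcal/mol, a gap of 0.3 kcal/mol, inside the margin.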